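Look at this reaction and begin with what sits on its reacting atoms: `Cl/[CH:8]=[CH:6]/[CH:5]=[CH2:2].C1CC1[CH:4]=[O:7]>>Cl[C@H:8]1[CH:6]=[CH:5][CH2:2][O:7][C@H:4]1C1CC1`. The step drawn here, read from left to right, is a hetero-Diels-Alder reaction of a diene with a heterodienophile.

What do you find on the diene, `[CH2:2]=[CH:5]/[CH:6]=[CH:8]/Cl`? Its four-carbon chain runs C8, C6, C5, C2. C8 carries a chlorine atom and one hydrogen, C6 and C5 carry one hydrogen each, and C2 is a methylene end. One end of the diene bears a substituent, the other none. And the other molecule, `[O:7]=[CH:4]C1CC1`? It is an aldehyde: C4 is the carbonyl carbon and O7 the carbonyl oxygen. C4 bears one hydrogen and a cyclopropyl ring, a ring of three carbons joined directly to it, and O7 is bonded to C4 alone.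

Which bonds change? Two bonds form. C8-C4 joins the chlorine-bearing end of the diene to the carbonyl carbon, and C2-O7 joins the methylene end to the carbonyl oxygen. You can read the pairing straight from the labels: the carbon with the chlorine meets the carbon with the cyclopropyl ring. C8-C6 drops to a single bond, C5-C2 drops to a single bond, and C4-O7 drops to a single bond. C6-C5 rises to a double bond.

What is new in the product, `Cl[C@H:8]1[CH:6]=[CH:5][CH2:2][O:7][C@H:4]1C1CC1`? It has a six-membered ring with one oxygen in it, O7. C8 now bears the chlorine and a bond to C4, C4 bears the cyclopropyl ring and O7, and both are stereocentres as drawn. The transition state is endo, and at the saddle point the reacting atoms form a ring of six atoms.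

Counted from the separated molecules: electronic energies, gas phase, geometries from B3LYP-D3(BJ)/def2-SVP throughout. This step's barrier is 31.1 kcal/mol at B3LYP/def2-SVP and 21.9 kcal/mol at B3LYP-D3(BJ)/def2-SVP: it moves by -9.2 kcal/mol. Among the 638 steps of its class computed alike the median move is -7.2 kcal/mol; between -8.9 kcal/mol and -6.0 kcal/mol lie eight of ten: this step lies under the lower end of that span. What to allow for on a next step of this class computed alike: 1.7 kcal/mol around the barrier at B3LYP/def2-SVP with the class's median added, as in eight of ten or more of these steps. On this step itself 31.1 kcal/mol with the median added gives 23.9 kcal/mol, 2.0 kcal/mol from the 21.9 kcal/mol at B3LYP-D3(BJ)/def2-SVP: outside that allowance.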